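Through which bonds and over what barrier does `[cH:8]1[cH:3][cH:1][n:6][n:9][cH:4]1` take up `[CH2:11]=[CH:10]C(N)=O`?

C1 and C4 each carry a hydrogen, and each sits next to a ring nitrogen: C1 is bonded to N6, C4 is bonded to N9, and N6 and N9 are bonded to each other. On the other partner, C10 carries the amide group and C11 is a methylene end with no substituent. The step as drawn is `[cH:8]1[cH:3][cH:1][n:6][n:9][cH:4]1.NC(=O)[CH:10]=[CH2:11]>>NC(=O)[C@H:10]1[C@@H:4]2[CH:8]=[CH:3][C@@H:1]([N:6]=[N:9]2)[CH2:11]1`. The step drawn here, read from left to right, is a Diels-Alder reaction of an azine with an alkene or allene. Two bonds form, C1-C11 and C4-C10. C11-C10 drops to a single bond, while N6-N9 and C8-C3 each rise to a double bond. In the product C1 and C4 are joined through three bridges of two atoms each: C3 and C8, N6 and N9, C11 and C10.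

The forecaster reasoned that the ring would have to give up its special stabilisation. It thought the electronic match between the two partners weak in either direction. Both costs should show in the barrier. From the structures C1-C11 would be expected to change before C4-C10, since the amide group on C10 should delocalise the developing charge as the other bond forms. The forecaster expected a single transition state with no intermediate, and it pictured one stage. The forecaster judged that the new bonds would need to be fairly well developed, and it concluded that the transition state would be central.

For the path, unless something else is named, barriers are counted from the complex of the two partners and given in electronic energy, in the gas phase, at B3LYP-D3(BJ)/def2-SVP. Charges are IAO charges and bond orders are Wiberg bond orders in the IAO basis.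

Watch the carbon pairs C1, C11 and C4, C10: 4% of the way along the stretch of the path in which the bonds change, the electronic energy at B3LYP-D3(BJ)/def2-SVP in the gas phase lies 13.1 kcal/mol above the complex of the two partners; C1-C11 measures 2.60 Å (bond order 0.06), C4-C10 measures 2.63 Å (0.05). Where does the transition state lie? The transition state comes at 55% of the stretch of the path in which the bonds change. Now C1-C11 and C4-C10 again: 55% of the way along the stretch of the path in which the bonds change, the electronic energy at B3LYP-D3(BJ)/def2-SVP in the gas phase lies 28.9 kcal/mol above the complex of the two partners; C1-C11 measures 2.08 Å (bond order 0.45), C4-C10 measures 2.14 Å (0.41). The path goes on beyond the point at 55% of that stretch: the energy there is still 29.2 kcal/mol above the minimum at the product end of the path. The step has a -0.3 kcal/mol reaction energy in electronic energy between the minima at the two ends of the path at B3LYP-D3(BJ)/def2-SVP in the gas phase.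

Do C1-C11 and C4-C10 change together or one after the other? C1-C11 and C4-C10 are about equally far along at the transition state. Over the stretch as a whole, C1-C11 reaches half of its change at 57% of the stretch of the path in which the bonds change, and C4-C10 reaches half of its change at 59% of that stretch. Concerning the sequence, the blind forecast that C1-C11 would change before C4-C10 along the path stays open: the calculation does not settle it. The forecast that the path would run in one stage holds: along the path the bonds change in one stage. On the place of the saddle point, the blind forecast that the transition state would be central holds: at the transition state the two forming bonds stand, on average, at 46% of their change in bond order; under 40% counts as early and over 60% as late, so it is central; the per cent of the stretch measures something else, the place on the way.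

How high is the barrier? The calculation arrives at a barrier of 29.7 kcal/mol in electronic energy above the complex of the two partners at ωB97M-V/def2-TZVP//B3LYP-D3(BJ)/def2-SVP in the gas phase. The path itself has a barrier of 28.9 kcal/mol in electronic energy above the complex of the two partners at B3LYP-D3(BJ)/def2-SVP in the gas phase. The blind forecast of 31.0 kcal/mol for the barrier in electronic energy above the complex of the two partners at B3LYP-D3(BJ)/def2-SVP in the gas phase lies 2.1 kcal/mol over the calculated value. For steps of this kind the more reliable ωB97M-V/def2-TZVP puts the reaction energy about 6 kcal/mol lower than B3LYP-D3(BJ)/def2-SVP does, which would make it about -6 kcal/mol for this step.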